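Look at the drawing before anything else. The reactant `C1N[C@H]1[C@@H]1[NH:5][CH2:4]1` is made of two three-membered rings, each holding one nitrogen, joined through a bond between their stereocentres. In one of these rings the nitrogen N5 carries a hydrogen of its own, and its neighbour C4 is a methylene carbon. One hydrogen of that methylene group is H4.

What happens to H4? It leaves the carbon and goes to the nitrogen next door. C4-H4 breaks and N5-H4 forms, and the second ring takes no part in the bond changes. Now read the product, `C1N[C@H]1[C@@H]1[NH2+:5][CH-:4]1`. N5 holds two hydrogens and a formal positive charge, C4 keeps one hydrogen and a formal negative charge, and the two charged atoms are still bonded to each other in the same small ring.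

The saddle point and the minima on both sides of it were optimised at B3LYP-D3(BJ)/def2-SVP; each of the other levels is a single point on those structures. How high is the barrier for this hydrogen shift, and what does each level make of it? You need a convention before you can hear any energy: barriers are counted from the minimum at the reactant end of the path; unless something else is named they are given in electronic energy, in the gas phase, at B3LYP-D3(BJ)/def2-SVP.

Here is the climb as you find it across all four levels: keeping the structures of the saddle point and of the minima on both sides as B3LYP-D3(BJ)/def2-SVP gave them, the barrier in electronic energy above the minimum at the reactant end of the path in the gas phase is 67.4 kcal/mol at B3LYP-D3(BJ)/def2-SVP, 67.8 kcal/mol at B3LYP/def2-SVP, 68.8 kcal/mol at M06-2X/def2-TZVP and 66.5 kcal/mol at ωB97M-V/def2-TZVP.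

And what lies at the product end? At the geometry's own level the step comes with a 52.4 kcal/mol reaction energy in electronic energy between the minima at the two ends of the path at B3LYP-D3(BJ)/def2-SVP in the gas phase. Leaving out the dispersion term, you get a 52.9 kcal/mol reaction energy in electronic energy between the minima at the two ends of the path at B3LYP/def2-SVP//B3LYP-D3(BJ)/def2-SVP in the gas phase. Next in line stands a 51.6 kcal/mol reaction energy in electronic energy between the minima at the two ends of the path at M06-2X/def2-TZVP//B3LYP-D3(BJ)/def2-SVP in the gas phase. The fourth level yields a 50.4 kcal/mol reaction energy in electronic energy between the minima at the two ends of the path at ωB97M-V/def2-TZVP//B3LYP-D3(BJ)/def2-SVP in the gas phase.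

Now the shifts in the barrier, in the same order of levels. What does the dispersion term do? Computed with and without it, at B3LYP-D3(BJ)/def2-SVP, in electronic energy, the D3(BJ) dispersion term moves the barrier, counted from the minimum at the reactant end of the path, by 0.4 kcal/mol, which counts as about the same. Then comes the next level: set against B3LYP-D3(BJ)/def2-SVP, M06-2X/def2-TZVP//B3LYP-D3(BJ)/def2-SVP raises the barrier, counted from the minimum at the reactant end of the path, by 1.4 kcal/mol, both in electronic energy in the gas phase. For the remaining one, set against B3LYP-D3(BJ)/def2-SVP, ωB97M-V/def2-TZVP//B3LYP-D3(BJ)/def2-SVP moves the barrier, counted from the minimum at the reactant end of the path, by 0.9 kcal/mol, which counts as about the same, both in electronic energy in the gas phase.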